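Which bonds have to be made and broken in this step, `O=[c:2]1[o:9][n:4][c:7](-[c:3]2ccc(-c3ccncc3)nc2)[o:8]1>>O=[C:2]=[O:9].c1cc(-c2cc[c:3]([N:4]=[C:7]=[O:8])cn2)ccn1`, and what does each reacting atom bear once it is over?

The step drawn here, read from left to right, is a loss of carbon dioxide from a dioxazolone to an isocyanate (the Lossen type). Let us take the bonds one at a time. The bond to be made is C3-N4. Three bonds have to be broken: C3-C7, N4-O9 and C2-O8. C7-O8 rises to a double bond, and O9-C2 rises to a double bond.

Now see where these atoms sit in the reactant, `O=[c:2]1[o:9][n:4][c:7](-[c:3]2ccc(-c3ccncc3)nc2)[o:8]1`. It holds a ring of five atoms, read round as C2, O9, N4, C7 and O8. C2 lies between the ring oxygens O9 and O8, and it carries a third oxygen outside the ring through a double bond, which makes it a carbonyl carbon. N4 is joined to O9 and to C7. C7 lies between N4 and O8, and it bears the ring's one substituent, attached through C3. That substituent is a pyridine ring, and C3 is one of its carbons. C3 has a ring carbon on each side, and one of these is bonded to the pyridine nitrogen. The carbon on the other side of that nitrogen carries a second pyridine ring, joined through the carbon opposite its own nitrogen.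

What is new in the products is this: C3 bears N4 in the place of C7, and the chain N4, C7, O8 is the isocyanate group of `[O:8]=[C:7]=[N:4][c:3]1ccc(-c2ccncc2)nc1`, with double bonds on each side of C7. C2 now stands apart in carbon dioxide, `O=[C:2]=[O:9]`, double-bonded to O9 and to the oxygen that lay outside the ring.

Gas phase, electronic energies, barriers from the reactant at its lowest located minimum; the geometries come from B3LYP-D3(BJ)/def2-SVP. From B3LYP/def2-SVP to B3LYP-D3(BJ)/def2-SVP this step's barrier goes from 42.6 kcal/mol to 42.3 kcal/mol: by -0.3 kcal/mol. The 132 steps of its class computed alike show -0.3 kcal/mol in the median for that change, eight of ten between -0.5 kcal/mol and -0.1 kcal/mol: this step lies inside that span. Add the class's median to a barrier at B3LYP/def2-SVP: in eight of ten or more of these steps the sum lay within 0.2 kcal/mol of the barrier at B3LYP-D3(BJ)/def2-SVP; on a next step of the class allow for as much. For this step the sum is 42.3 kcal/mol and the barrier at B3LYP-D3(BJ)/def2-SVP 42.3 kcal/mol: 0.0 kcal/mol apart, within the allowance.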